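`O[CH:3]=[O:5].C=C(C)/[C:1](=[N:2]/[H])[CH3:4]`

Let us take this one slowly, and start with the ring. Six atoms carry everything that happens here: C1, N2, H2, O5, C3 and C4. Trace them round and you return to C1. The two molecules that supply them are the imine `[H]/N=C(\C)C(=C)C` and formic acid, `O=CO`. With the reacting atoms labelled, the whole change is `O[CH:3]=[O:5].C=C(C)/[C:1](=[N:2]/[H])[CH3:4]>>C=C(C)[C:1]#[N:2].O[CH:3]([OH:5])[CH3:4]`.

What do the drawn structures tell you? In the imine, C1 holds the methyl carbon C4 and is doubly bonded to N2, which bears H2. In the acid, C3 is doubly bonded to O5. On the product side the methyl group sits on C3 and the hydrogen sits on O5. So C3-C4 forms and O5-H2 forms, while C4-C1 breaks and H2-N2 breaks. What remains of the imine is the nitrile `C=C(C)C#N`, and the acid has turned into the diol `CC(O)O`.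

That leaves you with questions the drawing cannot answer. Where on the path does the transition state lie? Do the four bonds change in one go or in separate phases? And how high is the climb?

Two conventions, then we walk. For the bonds, by bond order is meant the Wiberg bond order in the IAO basis, by charge the IAO charge. For the energies, energies are given in electronic energy at B3LYP-D3(BJ)/def2-SVP in the gas phase, unless something else is named, and a barrier is counted from the complex of the two partners.

Now stop at a point on the reactant side and look at the methyl carbon C4 between its two carbon neighbours, and at H2 between nitrogen and oxygen: 25% into the stretch of the path in which the bonds change, the electronic energy at B3LYP-D3(BJ)/def2-SVP in the gas phase stands at 52.3 kcal/mol above the complex of the two partners; C3-C4 is 2.42 Å long (bond order 0.06), O5-H2 is 1.62 Å long (0.10), C4-C1 is 2.00 Å long (0.77), H2-N2 is 1.02 Å long (0.80).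

Where is the top? In the calculation, the transition state comes at 50% of the stretch of the path in which the bonds change, and judged by how far the bond changes have come, the transition state is central. How do the two carbon-carbon bonds stand there? The computed bond orders say that at the transition state, C3-C4 is less advanced than C4-C1. And the hydrogen? For its two bonds, at the transition state, H2-N2 and O5-H2 are about equally far along. Does the path show separate phases? Along the path the bonds change in one stage.

How high is that top? The path's own level gives a barrier of 79.6 kcal/mol in electronic energy above the complex of the two partners at B3LYP-D3(BJ)/def2-SVP in the gas phase. A second energy on the same geometry yields a barrier of 84.7 kcal/mol in electronic energy above the complex of the two partners at ωB97M-V/def2-TZVP//B3LYP-D3(BJ)/def2-SVP in the gas phase.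

Now go on to the product end of the stretch. Look at the same four distances again, at where the methyl group is held and at which heteroatom keeps H2: 100% into the stretch of the path in which the bonds change, the electronic energy at B3LYP-D3(BJ)/def2-SVP in the gas phase stands at 34.1 kcal/mol above the complex of the two partners; C3-C4 is 1.63 Å long (bond order 0.95), O5-H2 is 0.97 Å long (0.74), C4-C1 is 2.68 Å long (0.01), H2-N2 is 1.65 Å long (0.13).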